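What happens in this step, and what margin do I keep on its barrier for a further step of its kind?

Start with the groups on the reacting atoms in `CC[N-:2]/[N+:8](C)=[N:4]/C.Br[C:7]#[CH:9]>>CC[N:2]1[N:8](C)[N:4](C)[C:7](Br)=[CH:9]1`.

As drawn, from left to right, this step is a 1,3-dipolar cycloaddition of an azimine to an alkyne.

In the azimine, a chain of three nitrogens, N2 carries an ethyl group and the formal negative charge, N8 in the middle carries a methyl group and the formal positive charge, and N4 at the other end carries a methyl group and a double bond to N8. The alkyne has a bromine on C7 and a hydrogen on C9, with a triple bond between these two carbons. Two new bonds form: N4-C7 joins the nitrogen with the methyl group to the carbon with the bromine, and N2-C9 joins the nitrogen with the ethyl group to the carbon with the hydrogen. N4-N8 drops to a single bond, and C7-C9 becomes a double bond. The product, `CC[N:2]1[CH:9]=[C:7](Br)[N:4](C)[N:8]1C`, is a ring of five atoms, N2, N8, N4, C7 and C9, with no formal charge on any atom.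

The geometries are those optimised in the gas phase, and a solvent model enters by single-point energies on them; as its zero a barrier has the separated molecules; one level serves throughout, B3LYP-D3(BJ)/def2-SVP, and the energies are electronic.

This step has a barrier of 18.2 kcal/mol in a conductor-like polarizable continuum model of acetonitrile and one of 16.8 kcal/mol in the SMD (solvation model based on density) continuum model of acetonitrile, and the shift is -1.4 kcal/mol.

Among the steps counted for the class, 418 in all, the shifts centre on a median of -1.0 kcal/mol, with eight of ten inside -1.5 kcal/mol to -0.5 kcal/mol; this step is one of the counted; it lies within that span.

As for a further step of this class, the barrier in the SMD model of acetonitrile is estimated as the one in the conductor-like model of acetonitrile less 1.0 kcal/mol, the margin being 0.5 kcal/mol, the farthest that the span runs from its median; the margin tells how well the one model's barrier can stand in for the other's, nothing on either model's accuracy.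

With this step's own numbers the rule reads 18.2 kcal/mol less 1.0 kcal/mol, or 17.2 kcal/mol, while the SMD model of acetonitrile gives 16.8 kcal/mol, and that leaves 0.4 kcal/mol, inside the margin; with nothing taken off the gap would be 1.4 kcal/mol.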